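`CCO[C@@H](C)[CH:6]=[O+:3][BH3-:4]`

Start with what sits on the reacting atoms. C6 is a carbonyl carbon that carries one hydrogen and a neighbouring carbon bearing a methyl group and an ethoxy group. Its oxygen, O3, is bound to boron B4, which carries three hydrogens, H4 among them. O3 is drawn with a positive charge and B4 with a negative one. The step as drawn is `CCO[C@@H](C)[CH:6]=[O+:3][BH3-:4]>>CCO[C@@H](C)[CH2:6][O:3][BH2:4]`. The step drawn here, read from left to right, is a hydride shift from boron to carbon in the Lewis adduct of a borane and a carbonyl compound. H4-C6 forms and B4-H4 breaks, while C6-O3 drops to a single bond. On the right, both formal charges are gone.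

The forecaster reasoned that the bond from O3 to boron should leave C6 open to attack by the hydride. It argued that charge should flow from boron back onto oxygen as the hydride moves, and that this should make the shift easy. The forecaster thought the ethoxy oxygen should pull on C6 by induction and make it a somewhat better hydride acceptor. For the overall change, the forecaster expected a weak boron-hydrogen bond and the carbon-oxygen double bond to give way to a strong carbon-hydrogen bond and a covalent boron-oxygen bond. It also expected the ethoxy oxygen to donate into the boron of the product through a chelate, which should add further stabilisation.

Now for real numbers: the level is ωB97M-V/def2-TZVP//B3LYP-D3(BJ)/def2-SVP in the gas phase and the energies are given in electronic energy, unless something else is named; a barrier is counted from the reactant at its lowest located minimum. The hydride has to clear a barrier of 14.9 kcal/mol in electronic energy above the reactant at its lowest located minimum at ωB97M-V/def2-TZVP//B3LYP-D3(BJ)/def2-SVP in the gas phase. The blind forecast of 9.0 kcal/mol for the barrier in electronic energy above the reactant at its lowest located minimum at ωB97M-V/def2-TZVP//B3LYP-D3(BJ)/def2-SVP in the gas phase was 5.9 kcal/mol too low.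

Next in line is a barrier of 14.2 kcal/mol in electronic energy with zero-point energy above the reactant at its lowest located minimum at ωB97M-V/def2-TZVP//B3LYP-D3(BJ)/def2-SVP in the gas phase. Enthalpy brings a barrier of 13.7 kcal/mol in enthalpy above the reactant at its lowest located minimum at ωB97M-V/def2-TZVP//B3LYP-D3(BJ)/def2-SVP in the gas phase. Free energy brings a barrier of 14.6 kcal/mol in free energy (harmonic, 1 atm) above the reactant at its lowest located minimum at ωB97M-V/def2-TZVP//B3LYP-D3(BJ)/def2-SVP in the gas phase. The low-mode treatment gives a barrier of 14.7 kcal/mol in free energy (low modes after Grimme, 1 atm) above the reactant at its lowest located minimum at ωB97M-V/def2-TZVP//B3LYP-D3(BJ)/def2-SVP in the gas phase. The standard state of a dissolved species is the reference concentration at which its free energy is counted. Changing that reference gives a barrier of 14.6 kcal/mol in free energy (harmonic, 1 M) above the reactant at its lowest located minimum at ωB97M-V/def2-TZVP//B3LYP-D3(BJ)/def2-SVP in the gas phase. With the low-mode treatment, the step shows a barrier of 14.7 kcal/mol in free energy (low modes after Grimme, 1 M) above the reactant at its lowest located minimum at ωB97M-V/def2-TZVP//B3LYP-D3(BJ)/def2-SVP in the gas phase.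

What about other methods on the same structures? With the saddle point and the minima on both sides kept as optimised at B3LYP-D3(BJ)/def2-SVP, the barrier in electronic energy above the reactant at its lowest located minimum in the gas phase comes to 16.1 kcal/mol at B3LYP-D3(BJ)/def2-SVP, 15.2 kcal/mol at M06-2X/6-31G(d), 14.9 kcal/mol at ωB97X-D/6-311+G(d,p), 15.1 kcal/mol at ωB97X-D/def2-TZVP and 14.9 kcal/mol at ωB97M-V/def2-TZVP. Two of these can be read directly against the method that made the geometries. Set against B3LYP-D3(BJ)/def2-SVP, M06-2X/6-31G(d)//B3LYP-D3(BJ)/def2-SVP moves the barrier, counted from the reactant at its lowest located minimum, by 0.9 kcal/mol, which counts as about the same, both in electronic energy in the gas phase. For the second one, set against B3LYP-D3(BJ)/def2-SVP, ωB97X-D/6-311+G(d,p)//B3LYP-D3(BJ)/def2-SVP lowers the barrier, counted from the reactant at its lowest located minimum, by 1.2 kcal/mol, both in electronic energy in the gas phase.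

Continuum solvent comes last, one solvent at a time. Going from the gas phase to a conductor-like polarizable continuum model of toluene at B3LYP-D3(BJ)/def2-SVP, in electronic energy, raises the barrier, counted from the reactant at its lowest located minimum, by 1.5 kcal/mol, and going from the gas phase to the SMD (solvation model based on density) continuum model of toluene at B3LYP-D3(BJ)/def2-SVP, in electronic energy, raises the barrier, counted from the reactant at its lowest located minimum, by 1.6 kcal/mol. The other solvent comes next. Going from the gas phase to a conductor-like polarizable continuum model of acetonitrile at B3LYP-D3(BJ)/def2-SVP, in electronic energy, raises the barrier, counted from the reactant at its lowest located minimum, by 2.6 kcal/mol, and going from the gas phase to the SMD (solvation model based on density) continuum model of acetonitrile at B3LYP-D3(BJ)/def2-SVP, in electronic energy, raises the barrier, counted from the reactant at its lowest located minimum, by 3.1 kcal/mol.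

Then comes the far side of the saddle point. The step ends with a reaction energy in electronic energy between the minima at the two ends of the path at ωB97M-V/def2-TZVP//B3LYP-D3(BJ)/def2-SVP in the gas phase that comes to -39.2 kcal/mol. The geometry method itself gives a reaction energy in electronic energy between the minima at the two ends of the path at B3LYP-D3(BJ)/def2-SVP in the gas phase that comes to -39.2 kcal/mol. The two sides also show a reaction energy in electronic energy between the separate, relaxed molecules of the two sides at ωB97M-V/def2-TZVP//B3LYP-D3(BJ)/def2-SVP in the gas phase that comes to -38.9 kcal/mol. The blind forecast of -38.0 kcal/mol for the reaction energy in electronic energy between the separate, relaxed molecules of the two sides at ωB97M-V/def2-TZVP//B3LYP-D3(BJ)/def2-SVP in the gas phase was 0.9 kcal/mol too high, which counts as a hit.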